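The reaction `[O-][N+:8]([O-])=[C:3]1CCCC1.CC[CH:9]=[O:1]>>CC[C@@H:9]([C:3]1([N+:8](=O)[O-])CCCC1)[O-:1]` has one bond to make, C3-C9, and none to break. C3-N8, drawn double on the left, drops to a single bond. C9-O1, drawn double on the left as well, drops to a single bond. The step drawn here, read from left to right, is an addition of a nitronate to an aldehyde, the carbon-carbon step of the Henry reaction. The ring of the nitronate `[O-][N+:8]([O-])=[C:3]1CCCC1` has five carbon atoms. The other four ring atoms beside C3 are methylene groups. C3 is double-bonded to N8, and N8 bears a formal positive charge and two oxygen atoms with a formal negative charge each. The aldehyde `CC[CH:9]=[O:1]` holds C9, which carries an ethyl group and a hydrogen atom and is double-bonded to O1. C3 bears no hydrogen on either side, and C9 bears one on both sides. In the product `CC[C@H:9]([O-:1])[C:3]1([N+:8](=O)[O-])CCCC1`, C3 has four single bonds: to two ring carbons, to N8 and to C9. C9 is a stereocentre there, with four different neighbours: the ethyl group, a hydrogen atom, O1 and C3. O1 bears a formal negative charge in that structure, and N8 keeps a formal positive charge, with one oxygen double-bonded and one oxygen single-bonded with a formal negative charge.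

The path can now be followed from the reactant end. The setting, unless another is named: electronic energy, B3LYP-D3(BJ)/ma-def2-SVP (with p functions on hydrogen), a conductor-like polarizable continuum model of dimethyl sulfoxide, with a barrier measured from the complex of the two partners; the geometries were optimised in that medium too. By bond order is meant the Wiberg bond order in the IAO basis, by charge the IAO charge. The path runs in one stage. The bond to look at is C3-C9. 4% into the stretch of the path in which the bonds change, the electronic energy at B3LYP-D3(BJ)/ma-def2-SVP (with p functions on hydrogen) in a conductor-like polarizable continuum model of dimethyl sulfoxide stands at 2.5 kcal/mol above the complex of the two partners; C3-C9 is 2.67 Å long (bond order 0.07). At what point of the stretch does C3-C9 reach half of its change? C3-C9 reaches half of its change at 70% of the stretch of the path in which the bonds change. Where does the transition state lie? The transition state is reached at 77% of that stretch. How far has the forming bond come at the transition state? At the transition state the forming bond stands at 62% of its change in bond order; under 40% counts as early and over 60% as late, so it is late; the per cent of the stretch measures something else, the place on the way. The atoms to look at there are C3 and C9. 77% into the stretch of the path in which the bonds change, the electronic energy at B3LYP-D3(BJ)/ma-def2-SVP (with p functions on hydrogen) in a conductor-like polarizable continuum model of dimethyl sulfoxide stands at 8.9 kcal/mol above the complex of the two partners; C3-C9 is 1.95 Å long (bond order 0.51). For the whole step, the calculation finds a reaction energy of 7.1 kcal/mol at B3LYP-D3(BJ)/ma-def2-SVP (with p functions on hydrogen) in a conductor-like polarizable continuum model of dimethyl sulfoxide, in electronic energy, between the minima at the two ends of the path. How high is the barrier of the step? The path itself has a barrier of 8.9 kcal/mol at B3LYP-D3(BJ)/ma-def2-SVP (with p functions on hydrogen) in a conductor-like polarizable continuum model of dimethyl sulfoxide, in electronic energy, above the complex of the two partners. Beside it stands a barrier of 9.6 kcal/mol at ωB97M-V/def2-TZVP//B3LYP-D3(BJ)/ma-def2-SVP (with p functions on hydrogen) in a conductor-like polarizable continuum model of dimethyl sulfoxide, in electronic energy, above the complex of the two partners.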